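`[H]/[N:8]=[CH:2]/[O:9][C:5](=C)N`

Two bonds at stake, C5-N8 to make and C5-O9 to break, in `[H]/[N:8]=[CH:2]/[O:9][C:5](=C)N>>C=[C:5](N)[NH:8][CH:2]=[O:9]`. A carbon-nitrogen bond forms, a carbon-oxygen bond breaks, a carbon-oxygen single bond becomes a double bond and a carbon-nitrogen double bond becomes a single bond: this step and the other members of its class, steps that start from one molecule, taken from two public data sets and computed anew, share this pattern of bonds. The sorting looks at the changing bonds and at which of them share an atom, at nothing beyond in the molecule; the members hold up to 9 non-hydrogen atoms. Reading the reactant from the nitrogen end: N8 carries one hydrogen and a double bond to C2; C2 carries one hydrogen and a single bond to O9; O9 links on to C5 by a single bond. C5 carries an amino group and a double bond to a methylene end. That puts N8 and C5 at the two ends of a four-atom chain, with C2 and O9 between them, and the molecule as drawn is open. Note to self: the new bond joins those two ends across the chain. The other two changing bonds both sit on C2: C2-O9 rises to a double bond and C2-N8 drops to a single bond. At the saddle point C2, N8, C5 and O9 make up a ring of four atoms. In the product, N8 bears C5, C2 and its hydrogen, all by single bonds. C5 now bears N8 where it bore O9, and O9 is a carbonyl oxygen on C2 alone, which makes C2 a formyl carbon attached to N8. The two barriers told here count from the minimum at the reactant end of the path; in this class one molecule passes through the saddle point; all at B3LYP-D3(BJ)/def2-SVP in the gas phase, the geometries and harmonic frequencies too. The zero-point energy is the vibrational energy left at absolute zero; the saddle point's share less the starting point's is added to the electronic barrier. This step's barrier: 45.4 kcal/mol in electronic energy, 42.8 kcal/mol with zero-point energy; the correction is -2.6 kcal/mol. The class is counted over 46 steps: their median correction is -2.1 kcal/mol, and four in five of them fall between -3.1 kcal/mol and -1.1 kcal/mol; the step told here lies inside that range. With 2.1 kcal/mol taken off, the electronic barrier met the barrier with zero-point energy within 1.0 kcal/mol in at least four of five counted steps; the same serves for a further step of the class. Applied here the rule yields 43.3 kcal/mol, the calculation 42.8 kcal/mol; that leaves 0.5 kcal/mol, which is inside the margin.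

How often such an estimate holds was counted on some computed cases of the class; for further cases it may hold less often.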